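I start with the bonds. The peracid `FC(F)(F)[C:1](=[O:8])[O:12][OH:3]` has to hand over O3. That means O3-O12 breaks and O3-H3 breaks. H3-O8 forms, and the acid `O=C(O)C(F)(F)F` leaves. These changes are common to both paths. The fork lies in the quinone, `O=C1C=CC(=O)C(Cl)=C1`. It has two ring double bonds, and only one of them carries chlorine.

On path 2 I label the quinone `O=C1C=CC(=O)[CH:7]=[C:2]1Cl`. C2 bears the chlorine, C7 bears a hydrogen. C2-O3 forms and C7-O3 forms. The three-membered ring of `O=C1C=CC(=O)[C@@]2(Cl)O[C@@H]12` results, with chlorine on one of its carbons.

On path 1 I label it `O=C1C=C(Cl)C(=O)[CH:6]=[CH:11]1`. C6 and C11 each bear a hydrogen. C11-O3 forms and C6-O3 forms. The product is `O=C1C=C(Cl)C(=O)[C@@H]2O[C@H]12`, and the chlorinated double bond stays as it was.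

My questions. Does O3 reach its two carbons evenly on each path? Where does H3 sit at the saddle point? How high is each barrier?

I take path 2 now. The optimised saddle point has lengths of 2.20 Å for C2-O3 and 1.90 Å for C7-O3 and 1.63 Å for H3-O8 and 1.02 Å for O3-H3 and 1.87 Å for O3-O12 at the transition state of path 2. The two carbon-oxygen distances are my next check: C2-O3 at the transition state of path 2, 2.20 Å, is longer than C7-O3, 1.90 Å. Before I speak of progress I fix the measure: bond orders are Wiberg bond orders in the IAO basis, at B3LYP-D3(BJ)/def2-SVP. By that measure, C7-O3 is further along than C2-O3 at the transition state of path 2. What about the peroxide bond against the chlorinated carbon? I find that at the transition state of path 2, O3-O12 is further along than C2-O3. Now the proton. Here at the transition state of path 2, O3-H3 is less advanced than O3-O12, and H3-O8 and O3-H3 are about equally far along at the transition state of path 2.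

Path 1 next. Its saddle point shows lengths of 2.00 Å for C11-O3 and 2.02 Å for C6-O3 and 1.59 Å for H3-O8 and 1.03 Å for O3-H3 and 1.87 Å for O3-O12 at the transition state of path 1. For the two carbons, at the transition state of path 1, C11-O3 and C6-O3 are about equally far along. For the proton, at the transition state of path 1, O3-O12 is further along than O3-H3, and C11-O3 is further along than H3-O8 at the transition state of path 1.

Where along the way do these saddle points lie? In the calculation the transition state is early in both paths.

Now I need energies, and I state the convention once: unless something else is named, an energy here is an electronic energy at ωB97M-V/def2-TZVP on geometries from B3LYP-D3(BJ)/def2-SVP in the gas phase, and a barrier is counted from the separated molecules. Computed from the common zero, the barrier in electronic energy above the separated molecules at ωB97M-V/def2-TZVP//B3LYP-D3(BJ)/def2-SVP in the gas phase on path 2, 26.4 kcal/mol, and that on path 1, 25.7 kcal/mol, are about the same. As for the gap, the barrier in electronic energy above the separated molecules at ωB97M-V/def2-TZVP//B3LYP-D3(BJ)/def2-SVP in the gas phase of path 1 and that of path 2 lie 0.7 kcal/mol apart, which counts as about the same. The verdict: path 1 and path 2 lie too close to name a winner. I check the product sides too: the reaction energy in electronic energy between the separate, relaxed molecules of the two sides at ωB97M-V/def2-TZVP//B3LYP-D3(BJ)/def2-SVP in the gas phase on path 2, -46.9 kcal/mol, and that on path 1, -47.1 kcal/mol, are about the same.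

What do the two saddle points share? I note that the two paths are about the same in the O3-H3 distance, the O3-O12 distance and the mean share of their change in bond order that the several forming and breaking bonds have made, all at the transition state. What sets them apart? One item is the proton's distance to its new oxygen: H3-O8 at the transition state of path 2, 1.63 Å, is longer than that bond at the transition state of path 1, 1.59 Å. The other is how evenly the bonds change: the synchronicity at the transition state of path 2, 0.67, is smaller than that at the transition state of path 1, 0.75. I close with the barriers at the level of the geometries: the barrier in electronic energy above the separated molecules at B3LYP-D3(BJ)/def2-SVP in the gas phase on path 2, 13.3 kcal/mol, and that on path 1, 13.8 kcal/mol, are about the same.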